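Where between open chain and closed ring does the saddle point of this step lie? The step as drawn is `CCC[C:4]#[N+:9][N-:7][CH:6]=[CH2:2]>>CCC[C:4]1=[N:9][N:7]=[CH:6][CH2:2]1`. As drawn, from left to right, this step is a 1,5-electrocyclisation of an N-vinyl nitrile imine.

Read atom by atom, the left side begins at the methylene end C2, which is double-bonded to C6. C6 carries one hydrogen and is joined to N7, the atom with the formal negative charge. N7 is joined to N9, the atom with the formal positive charge, and N9 is triple-bonded to C4, which carries the propyl group. The two ends of this chain are C2 and C4, and these are the atoms that have to meet. One new bond is drawn, C4-C2, and it closes a five-membered ring of C4, N9, N7, C6 and C2. No bond breaks outright in the drawing, and neither formal charge remains on the right. The drawing also rewrites the chain: C4-N9 is triple on the left and double on the right, C6-C2 drops to a single bond, and N7-C6 rises to a double bond.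

How close are the two ends at the saddle point? The calculation places C4-C2 at 2.40 Å at the transition state, and the closed ring has C4-C2 at 1.51 Å at the product end of the path.

How much of the new bond exists there, and what has happened along the chain? For these questions, the charges are IAO charges and the bond orders are of Wiberg's kind, in the IAO basis, at B3LYP-D3(BJ)/def2-SVP. The optimised structure has a C4-C2 bond order of 0.33 at the transition state, and C4-C2 stands at 26% of its change in bond order. Along the chain, the same structure has a C4-N9 bond order of 2.08, a C6-C2 bond order of 1.54 and an N7-C6 bond order of 1.38. The link between the two nitrogens carries an N7-N9 bond order of 1.31.

Does charge pass between the two ends on the way up? The end bearing the propyl group shows C4 with a charge of 0.00 e at the reactant end of the path and C4 with a charge of 0.07 e at the transition state. The methylene end shows C2 with a charge of -0.38 e at the reactant end of the path and C2 with a charge of -0.39 e at the transition state.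

The opening question can now be answered: the saddle point is early. As for the course of the path, the path runs in one stage.

How high is this point? For the energies, what follows is free energy (low modes after Grimme, 1 atm) at B3LYP-D3(BJ)/def2-TZVP on geometries from B3LYP-D3(BJ)/def2-SVP in the gas phase wherever nothing else is named, with each barrier counted from the reactant at its lowest located minimum. The calculation arrives at a 16.9 kcal/mol barrier in free energy (low modes after Grimme, 1 atm) above the reactant at its lowest located minimum at B3LYP-D3(BJ)/def2-TZVP//B3LYP-D3(BJ)/def2-SVP in the gas phase. A change of medium is a further question, and going from the gas phase to the SMD (solvation model based on density) continuum model of acetonitrile at B3LYP-D3(BJ)/def2-SVP, in electronic energy, moves the barrier, counted from the reactant at its lowest located minimum, by 0.8 kcal/mol, which counts as about the same.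

Where does the step end? The closed ring comes with a reaction energy of -35.0 kcal/mol in free energy (low modes after Grimme, 1 atm) between the separate, relaxed molecules of the two sides at B3LYP-D3(BJ)/def2-TZVP//B3LYP-D3(BJ)/def2-SVP in the gas phase. For steps of this kind the more reliable ωB97M-V/def2-TZVP puts the reaction energy about 11 kcal/mol lower than B3LYP-D3(BJ)/def2-TZVP does, which would make it about -46 kcal/mol in free energy for this step.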